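In `Cc1ccc([N+:3]([BH-:8](C)C)=[CH2:4])cc1>>Cc1ccc([N:3]([B:8](C)C)[CH3:4])cc1`, the left-hand structure has N3 carrying three groups: a phenyl ring with a methyl group para to N3, a methylene end C4 joined to N3 by a double bond, and the boron B8 joined by a single bond. Besides N3, B8 bears two methyl groups and the hydrogen H8. The drawing gives N3 a formal positive charge and B8 a formal negative charge, and the molecule as a whole is neutral. C4 carries two hydrogens and has N3 as its one other neighbour. H8 and C4 are not bonded in the reactant, and the chain between them runs through B8 and N3. In the reaction H8 passes from boron to carbon: B8-H8 breaks, H8-C4 forms, and C4-N3 drops to a single bond, all in the same step. The product is an aminoborane in which C4, now bearing three hydrogens, is a methyl group on N3, and B8 has three neighbours, with neither N3 nor B8 carrying a formal charge.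

A card (a summary in numbers, counted over reactions of one class) of this reaction's class rests on 37 reactions that we have computed ourselves; each is, as drawn, a hydride shift from boron to carbon in the Lewis adduct of a borane and an imine; these reactions all start from the adduct of borane or dimethylborane and an imine of formaldehyde, and have their barrier counted from that adduct, not from the free reactants. Energies are electronic energies at ωB97M-V/def2-TZVP//B3LYP-D3(BJ)/def2-SVP in the gas phase; a barrier counts from the minimum at the reactant end of the path. The card's barriers have a median of 25.5 kcal/mol; eight of ten lie between 22.3 kcal/mol and 27.5 kcal/mol. As an estimate for a member left out, the median of the others has a mean absolute error of 1.9 kcal/mol; for 68% of the members it lies within two kcal/mol. This reaction's own estimate, made without it, is 25.6 kcal/mol. The barrier that the calculation finds for this reaction is 24.9 kcal/mol. This barrier lies inside the span in which eight of ten of the card's barriers lie. The estimate missed by 0.7 kcal/mol, too high; that is smaller than the card's mean error of 1.9 kcal/mol. At the saddle point, the card has H8-C4 between 1.89 Å and 2.07 Å in eight of ten reactions and estimates 1.96 Å; calculated: 1.94 Å; the card has B8-H8 between 1.25 Å and 1.27 Å in eight of ten reactions and estimates 1.26 Å; calculated: 1.26 Å.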